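Could you walk me through this step and tell me how high its barrier is?

Gladly, and we will take it slowly, starting at the reactant end with the step as drawn: `CC(C)(C)c1cc[nH:8]c(=[S:1])c1.[OH2:9]>>CC(C)(C)c1cc[n:8]c([SH:1])c1.[OH2:9]`. On the left stand two molecules. One is a six-membered ring with a tert-butyl group on it; N8 in that ring carries H8, and the ring carbon beside N8 holds S1 by a double bond. The other is water, with H9 on O9.

Now read the right side against the left, atom by atom. S1 now carries the former H9 through a single bond, N8 has lost H8, and water stands there again, with the former H8 on O9. So H8-O9 forms and S1-H9 forms, while H8-N8 breaks and O9-H9 breaks: two bonds form and two break. O9 gives away one hydrogen and takes up another.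

The step drawn here, read from left to right, is a tautomerisation by a 1,3-proton shift over one relay molecule.

Three things are open, and we take each where the path reaches it: where the transition state lies, how high it stands, and how the four bonds keep time with one another. A word on the convention: energies are given in electronic energy at B3LYP-D3(BJ)/ma-def2-SVP (with p functions on hydrogen) in a conductor-like polarizable continuum model of water, unless something else is named, and a barrier is counted from the complex of the two partners; the geometries were optimised in that medium too. For the bonds, the bond orders are of Wiberg's kind, in the IAO basis and the charges are IAO charges.

The path has a single stage, and we walk along it from the reactant end. Keep your eye on H8 and H9: once 24% of the stretch of the path in which the bonds change lies behind, the electronic energy at B3LYP-D3(BJ)/ma-def2-SVP (with p functions on hydrogen) in a conductor-like polarizable continuum model of water has come to 4.6 kcal/mol above the complex of the two partners; H8-O9 measures 1.57 Å (bond order 0.16), S1-H9 measures 1.95 Å (0.20), H8-N8 measures 1.05 Å (0.73), O9-H9 measures 1.00 Å (0.70).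

Where does the transition state lie? 50% of the stretch of the path in which the bonds change lies before the transition state. The climb to that point comes to a barrier of 18.8 kcal/mol at B3LYP-D3(BJ)/ma-def2-SVP (with p functions on hydrogen) in a conductor-like polarizable continuum model of water, in electronic energy, above the complex of the two partners. Beside it stands a barrier of 19.7 kcal/mol at ωB97M-V/def2-TZVP//B3LYP-D3(BJ)/ma-def2-SVP (with p functions on hydrogen) in a conductor-like polarizable continuum model of water, in electronic energy, above the complex of the two partners.

How far have the four bonds come at the transition state? Judged by how far the bond changes have come at the transition state, 61% on average (under 40% early, over 60% late), the transition state is late; the per cent of the stretch says where it lies on the way, which is another measure.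

Do H8-O9 and H8-N8, the two bonds at H8, change together or one after the other? Along the path H8-O9 and H8-N8 change together. H8-O9 reaches half of its change at 41% of the stretch of the path in which the bonds change, and H8-N8 reaches half of its change at 41% of that stretch.

And where do S1-H9 and O9-H9 reach the midpoint of their change? S1-H9 reaches half of its change at 50% of that stretch, and O9-H9 reaches half of its change at 51% of that stretch.

Now move on to S1 and O9: once 76% of the stretch of the path in which the bonds change lies behind, the electronic energy at B3LYP-D3(BJ)/ma-def2-SVP (with p functions on hydrogen) in a conductor-like polarizable continuum model of water has come to 13.6 kcal/mol above the complex of the two partners; H8-O9 measures 1.01 Å (bond order 0.68), S1-H9 measures 1.38 Å (0.84), H8-N8 measures 1.64 Å (0.20), O9-H9 measures 1.66 Å (0.13). The point at 76% of that stretch is not the path's end: its energy stands 3.2 kcal/mol above the minimum at the product end of the path. The calculation gives the step a 10.4 kcal/mol reaction energy at B3LYP-D3(BJ)/ma-def2-SVP (with p functions on hydrogen) in a conductor-like polarizable continuum model of water, in electronic energy, between the minima at the two ends of the path.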